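`CC[C:8](/[CH:3]=[CH:9]\[CH:1]=[CH:2]\C)=[C:4]=O`

The reacting atoms carry few groups, and the drawing says which. C4 is the central carbon of the ketene unit: it holds the oxygen by a double bond and has C8 as its one carbon neighbour. C8 in turn bears an ethyl group and the start of the unsaturated chain, which runs through C3, C9 and C1 to C2. At the other end of that chain, C2 bears a methyl group and one hydrogen, while C3, C9 and C1 each bear one hydrogen.

The reaction as drawn is `CC[C:8](/[CH:3]=[CH:9]\[CH:1]=[CH:2]\C)=[C:4]=O>>CC[C:8]1=[CH:3][CH:9]=[CH:1][C@@H:2](C)[C:4]1=O`. As drawn, from left to right, this step is a six-electron ring closure of a dienylketene to a cyclohexa-2,4-dienone.

The drawing fixes the bookkeeping. C4-C2 forms, and it is the one new bond. C8-C3 rises to a double bond, and C9-C1 rises to a double bond. C3-C9 drops to a single bond, C1-C2 drops to a single bond, and C4-C8 drops to a single bond. The product `CC[C:8]1=[CH:3][CH:9]=[CH:1][C@@H:2](C)[C:4]1=O` holds a six-membered ring. The ethyl group stays on C8 and the methyl group stays on C2, so the carbonyl carbon C4 has an ethyl-bearing carbon on one side and a methyl-bearing carbon on the other. In the product C2 is drawn as a stereocentre, with its methyl group, a hydrogen, C1 and C4 around it. What the drawing leaves open is the height of the path and the place of its saddle point.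

The level is B3LYP-D3(BJ)/def2-SVP in the gas phase and the energies are given in electronic energy, unless something else is named; a barrier is counted from the minimum at the reactant end of the path. The charges are IAO charges and the bond orders are of Wiberg's kind, in the IAO basis. The path has a single stage.

The bond to look at along the way is C4-C2, between the ketene carbon and the methyl-bearing end of the chain. 24% into the stretch of the path in which the bonds change, the electronic energy at B3LYP-D3(BJ)/def2-SVP in the gas phase stands at 4.3 kcal/mol above the minimum at the reactant end of the path; C4-C2 is 2.38 Å long (bond order 0.15).

Where does the transition state lie? The transition state comes at 38% of the stretch of the path in which the bonds change.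

How high does it stand? At the saddle point the calculation finds a barrier of 5.1 kcal/mol in electronic energy above the minimum at the reactant end of the path at B3LYP-D3(BJ)/def2-SVP in the gas phase. Beside it stands a barrier of 8.7 kcal/mol in electronic energy above the minimum at the reactant end of the path at ωB97M-V/def2-TZVP//B3LYP-D3(BJ)/def2-SVP in the gas phase.

How far has the bond change come at that point? Judged by how far the bond change has come at the transition state, 25% (under 40% early, over 60% late), the transition state is early; the per cent of the stretch says where it lies on the way, which is another measure.

Where on the path has C4-C2 gone through half of its change? C4-C2 reaches half of its change at 55% of the stretch of the path in which the bonds change.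

The atoms to look at next are again C4 and C2. 78% into the stretch of the path in which the bonds change, the electronic energy at B3LYP-D3(BJ)/def2-SVP in the gas phase stands at 10.2 kcal/mol below the minimum at the reactant end of the path; C4-C2 is 1.82 Å long (bond order 0.78). The point at 78% of that stretch is not the path's end: its energy stands 20.8 kcal/mol above the minimum at the product end of the path. The step as a whole comes out with a reaction energy of -31.0 kcal/mol in electronic energy between the minima at the two ends of the path at B3LYP-D3(BJ)/def2-SVP in the gas phase.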